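`CCOC(=O)[C:3]#[N+:5][O-:6].COC[CH:2]=[CH2:1]`

Let us draw the ring in which the bonds change: at the saddle point the reacting atoms C1, C2, C3, N5 and O6 close a ring of five. On one side of the board we have `CCOC(=O)[C:3]#[N+:5][O-:6]`, with an ethyl ester group on C3, a formal positive charge on N5 and a formal negative charge on O6. On the other side we have `COC[CH:2]=[CH2:1]`, where C1 is the methylene end of the alkene and C2 carries the methoxymethyl group. Two bonds form: C3-C2 is a new bond, and O6-C1 is a new bond as well. Inside the two partners, C3-N5 drops to a double bond and C2-C1 drops to a single bond. What we end with is `CCOC(=O)[C:3]1=[N:5][O:6][CH2:1][C@H:2]1COC`, with the methoxymethyl group next to the carbon that bears the ester.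

The saddle point and the minima on both sides are optimised at B3LYP-D3(BJ)/def2-SVP, and each other level is a single point on those structures. How high is the barrier, and how far does the number differ when we change the level? We fix our convention before any energy goes on the board: unless something else is named, an energy here is an electronic energy at B3LYP-D3(BJ)/def2-SVP in the gas phase, and a barrier is counted from the separated molecules.

We take the shifts in turn, beginning with the neighbour by name. In the calculation, going from B3LYP-D3(BJ)/def2-SVP to B3LYP/6-31G(d)//B3LYP-D3(BJ)/def2-SVP, in electronic energy in the gas phase, raises the barrier, counted from the separated molecules, by 7.1 kcal/mol. Keeping that basis set, going from B3LYP-D3(BJ)/def2-SVP to M06-2X/6-31G(d)//B3LYP-D3(BJ)/def2-SVP, in electronic energy in the gas phase, raises the barrier, counted from the separated molecules, by 3.2 kcal/mol. Back on the basis set of the geometry, going from B3LYP-D3(BJ)/def2-SVP to PBE0-D3(BJ)/def2-SVP//B3LYP-D3(BJ)/def2-SVP, in electronic energy in the gas phase, moves the barrier, counted from the separated molecules, by 0.6 kcal/mol, which counts as about the same. Then come the two levels that remain. Computed on the same structures, going from B3LYP-D3(BJ)/def2-SVP to ωB97X-D/6-311+G(d,p)//B3LYP-D3(BJ)/def2-SVP, in electronic energy in the gas phase, raises the barrier, counted from the separated molecules, by 5.6 kcal/mol. For the other of the pair, going from B3LYP-D3(BJ)/def2-SVP to ωB97X-D/def2-TZVP//B3LYP-D3(BJ)/def2-SVP, in electronic energy in the gas phase, raises the barrier, counted from the separated molecules, by 7.9 kcal/mol.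

Now we write the barriers themselves in one line under the ring: the barrier in electronic energy above the separated molecules in the gas phase, always with the saddle point and the minima on both sides as optimised at B3LYP-D3(BJ)/def2-SVP, comes to 5.0 kcal/mol at B3LYP-D3(BJ)/def2-SVP, 12.1 kcal/mol at B3LYP/6-31G(d), 8.2 kcal/mol at M06-2X/6-31G(d), 5.6 kcal/mol at PBE0-D3(BJ)/def2-SVP, 10.6 kcal/mol at ωB97X-D/6-311+G(d,p) and 12.9 kcal/mol at ωB97X-D/def2-TZVP.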